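Take the bonds before anything else, and read them on the step itself: `[Cu:5]<-1(<-[CH:2](CN(C2c3c(C(C=2)=O)cccc3)[C@H]2CCc3ccccc32)=[CH2:3]1)([B:4]1OCCO1)<-[C:1]1N(C(C)C)C=CN1C(C)C>>[Cu:5]([C@H:2]([CH2:3][B:4]1OCCO1)CN(C1c2ccccc2C(C=1)=O)[C@H]1CCc2ccccc12)<-[C:1]1N(C(C)C)C=CN1C(C)C`. As the drawing has it, C3-B4 forms while Cu5-B4 and Cu5-C3 break. What happens here is the shift of a boryl group from copper to the end carbon of a bound alkene.

What sits on the metal? The ligands of Cu5 at the start include a diisopropyl imidazolylidene carbene and a boryl group, and the third partner is the alkene, held side-on through C2 and C3. You can see that C3 is the terminal methylene carbon. C2 carries a methylene group that leads to a nitrogen, and that nitrogen bears an indenone ring and an indanyl group. B4 belongs to a dioxaborolane ring, and it keeps that ring through the whole step. At the end, Cu5 holds C2 and the carbene carbon C1, while C3 carries the boryl group. The drawing also gives C2 a defined configuration there. The neural network potential OrbMol v2 provided the coordinates and energies; OrbMol v2 was fitted to ωB97M-V/def2-TZVPD, and a small network taught at that level on similar steps corrected geometries and energies alike.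

Now for what the drawing leaves open. Which carbon takes the boron? Here it is C3, with the metal staying on C2, and the drawing set the direction of addition, the calculation did not choose it, and the direction that puts Cu5 on C3 is not covered here. What about the carbonyl group of the indenone and the rest of the substrate? No other reactive group of the molecule was examined. How far along the cycle does this account reach? Only this one step of the cycle was calculated. Which spin state are you looking at? The complex was computed as a singlet throughout.

Next, follow the shape through the three points. Begin with the boryl group on the metal. Cu5-B4 is 2.04 Å at the start and 2.03 Å at the transition state. Now turn to the end carbon. At the saddle point Cu5-C3 is 1.96 Å; it is 2.03 Å at the start and 2.84 Å at the end. What happens to the alkene itself? At the start C2-C3 is 1.38 Å, at the transition state 1.47 Å, at the end 1.55 Å. And the carbon that keeps the metal? At the transition state Cu5-C2 comes to 2.03 Å; it is 2.07 Å at the start and 1.95 Å at the end. Does the carbene carbon take part? At the saddle point Cu5-C1 reads 1.91 Å; it is 1.97 Å at the start and 1.94 Å at the end. Now look at the new bond. C3-B4 is 1.56 Å at the end, and no length is given for C3-B4 at the saddle point, where the method is less sure.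

Last come the energies, and you read them all on one footing. Numbers mean gas-phase electronic energy, counted from the first minimum. Going forward, you climb an activation barrier of 15.0 kcal/mol. The barrier comes from one starting conformer. What lies beyond the top? Counted from the start, the final form is 21.3 kcal/mol lower, and the final form faces an activation barrier of 36.3 kcal/mol for the way back. One note on these figures: zero-point energy is left out of the electronic energies.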